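Student: In `[H]/N=[C:4](/N)[C:2](=[O:1])[NH:9]O>>[O+:1]#[C-:2].[H]/N=[C:4](/N)[NH:9]O`, which bonds change, and how high is the climb?

Tutor: At first sight of these structures the forecaster pictured a concerted extrusion of carbon monoxide that would squeeze C2 out from between C4 and N9. It reasoned that this would be a three-centre process in which N9 would shift across a departing carbon.

Now read the drawing with me. C2 is bonded to O1, to C4 and to N9. C4 also carries two nitrogens of its own, one doubly bonded and one singly bonded. N9 carries a hydrogen and a hydroxyl group. Two bonds break, C2-C4 and N9-C2, and one bond forms, N9-C4. The atoms C2 and O1 leave as carbon monoxide, and the other product keeps the hydroxyl group on N9.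

The forecaster then weighed the partners. It reasoned that the two nitrogens on C4 would make that carbon electron rich (a mistake, as an amidine carbon is partially positive, though only weakly electrophilic) and a poor acceptor for the incoming N9. It also thought that the hydroxyl group would make the migrating nitrogen somewhat less nucleophilic and would raise the cost of bridging. Any gain from the new arrangement around C4 was expected to arrive only late. The forecaster reasoned that O1 would help as the carbon-oxygen bond shortened toward a triple bond, but it judged that breaking two sigma bonds in one bridged motion would be expensive. From these costs the forecaster inferred a figure for the barrier. It reasoned that N9-C2 would be stretched but not gone, and that N9-C4 would be partly formed. The forecaster concluded that bond breaking and bond making would be comparably advanced, so the transition state should be central. It reasoned that the carbon monoxide fragment would not yet be free.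

So, to the calculation, and to your question about the climb. One convention comes first: barriers are counted from the minimum at the reactant end of the path; unless something else is named they are given in electronic energy, in the gas phase, at ωB97M-V/def2-TZVP//B3LYP-D3(BJ)/def2-SVP. In the calculation, keeping the structures of the saddle point and of the minima on both sides as B3LYP-D3(BJ)/def2-SVP gave them, the barrier in electronic energy above the minimum at the reactant end of the path in the gas phase is 85.0 kcal/mol at B3LYP-D3(BJ)/def2-SVP, 87.5 kcal/mol at M06-2X/def2-TZVP and 87.0 kcal/mol at ωB97M-V/def2-TZVP. The blind forecast of 55.0 kcal/mol for the barrier in electronic energy above the minimum at the reactant end of the path at ωB97M-V/def2-TZVP//B3LYP-D3(BJ)/def2-SVP in the gas phase came out 32.0 kcal/mol too low. The same path carries a reaction energy in electronic energy between the minima at the two ends of the path at ωB97M-V/def2-TZVP//B3LYP-D3(BJ)/def2-SVP in the gas phase that comes to 4.6 kcal/mol.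

What does the saddle point look like? It has a single imaginary frequency of 544i cm-1. Of the stretching of the three forming and breaking bonds in the imaginary mode, C2-C4 makes up 46%. Take the carbon-carbon bond that breaks. The computed path opens with a C2-C4 distance of 1.53 Å at the reactant end of the path and reaches a C2-C4 distance of 2.34 Å at the transition state.

Turn now to the bond that forms. The optimised structure has an N9-C4 distance of 2.17 Å. The forecast of 1.95 Å for N9-C4 came out 0.22 Å too short. The far end of the path then has an N9-C4 distance of 1.42 Å at the product end of the path.

The remaining bond to C2 is the one between carbon and the hydroxyl-bearing nitrogen. Here the path opens with an N9-C2 distance of 1.37 Å at the reactant end of the path and reaches an N9-C2 distance of 1.46 Å at the transition state. The forecast of 1.75 Å for N9-C2 came out 0.29 Å too long.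

And how far has each bond come? For that we need one more convention: the bond orders are of Wiberg's kind, in the IAO basis and the charges are IAO charges, at B3LYP-D3(BJ)/def2-SVP. The carbon that leaves has 0.38 e on C2 at the reactant end of the path and then 0.02 e on C2 at the transition state. The saddle point shows C2-C4 with a bond order of 0.18, N9-C4 with a bond order of 0.28 and N9-C2 with a bond order of 1.01. The carbonyl unit has C2-O1 with a bond order of 1.80. Along the path the bonds change in one stage. C2-C4 stands at 80% of its change in bond order at the transition state. N9-C4 stands at 26% of its change in bond order. N9-C2 stands at 15% of its change in bond order. Bond breaking and bond making are thus less evenly advanced than forecast, with C2-C4 well ahead of both N9-C4 and N9-C2. The three forming and breaking bonds have made 41% of their change in bond order on average. The blind forecast that the transition state would be central holds: this is a central transition state.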